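Look first at what sits on the reacting atoms in `C[CH:1]=[N+:9]=[N-:6].COC[CH:4]=[C:7](C)C>>COC[C@@H:4]1[C@@H:1](C)[N:9]=[N:6][C:7]1(C)C`. C1, the carbon end of the diazo unit, carries one methyl group. On the alkene, C4 carries a methoxymethyl group and C7 carries two methyl groups.

What does the step build? The step drawn here, read from left to right, is a 1,3-dipolar cycloaddition of a diazo compound to an alkene. C1-C4 and N6-C7 are the two bonds that form, and a five-membered ring closes through C1, N9, N6, C7 and C4. C1-N9 drops to a single bond, and C4-C7 drops to a single bond as well.

What would one expect from these structures alone? The forecaster reasoned that the diazo partner would be reactive and electron-rich. The forecaster judged the alkene to be unactivated and its substituents to be weak donors. The two methyl groups on C7 were expected to make the approach of N6 costly. The forecaster concluded that the barrier should lie above that of diazomethane on a simple terminal alkene. For the reaction energy, the forecaster expected a release of energy from trading pi bonding for two new sigma bonds. The forecaster assumed that the new ring and the substituted carbon would take back a part of that gain.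

How high is the saddle point? Unless something else is named, barriers are counted from the separated molecules and given in electronic energy, in the gas phase, at ωB97M-V/def2-TZVP//B3LYP-D3(BJ)/def2-SVP. The calculation gives a 15.2 kcal/mol barrier in electronic energy above the separated molecules at ωB97M-V/def2-TZVP//B3LYP-D3(BJ)/def2-SVP in the gas phase. On the height of this climb, the blind forecast of 21.0 kcal/mol for the barrier in electronic energy above the separated molecules at ωB97M-V/def2-TZVP//B3LYP-D3(BJ)/def2-SVP in the gas phase turned out 5.8 kcal/mol too high.

Where does the count begin? The two partners also form a complex, and from that zero the calculation finds an 18.5 kcal/mol barrier in electronic energy above the complex of the two partners at ωB97M-V/def2-TZVP//B3LYP-D3(BJ)/def2-SVP in the gas phase. The distance between the two zeros can also be read on the geometry's own level. Counted from the complex of the two partners the barrier in electronic energy at B3LYP-D3(BJ)/def2-SVP in the gas phase is 6.1 kcal/mol higher than counted from the separated molecules. One caution: in a basis of this size each partner borrows the other's basis functions once the two are close, which lowers the complex and the transition state by a few kcal/mol against the separated molecules (basis-set superposition).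

What do other levels make of the same structures? One set of structures, the saddle point and the minima on both sides as optimised at B3LYP-D3(BJ)/def2-SVP, gives a barrier in electronic energy above the separated molecules in the gas phase of 10.9 kcal/mol at B3LYP-D3(BJ)/def2-SVP, 13.8 kcal/mol at M06-2X/6-311+G(d,p), 10.7 kcal/mol at PBE0-D3(BJ)/def2-SVP and 15.2 kcal/mol at ωB97M-V/def2-TZVP. Two of these values can be set against the starting level. In electronic energy in the gas phase, the change from B3LYP-D3(BJ)/def2-SVP to M06-2X/6-311+G(d,p)//B3LYP-D3(BJ)/def2-SVP raises the barrier, counted from the separated molecules, by 2.9 kcal/mol. In electronic energy in the gas phase, the change from B3LYP-D3(BJ)/def2-SVP to PBE0-D3(BJ)/def2-SVP//B3LYP-D3(BJ)/def2-SVP moves the barrier, counted from the separated molecules, by 0.2 kcal/mol: the two values count as about the same.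

And with a continuum around the molecules? For a first solvent, at B3LYP-D3(BJ)/def2-SVP, in electronic energy, a conductor-like polarizable continuum model of acetonitrile in place of the gas phase raises the barrier, counted from the separated molecules, by 1.6 kcal/mol, and at B3LYP-D3(BJ)/def2-SVP, in electronic energy, the SMD (solvation model based on density) continuum model of acetonitrile in place of the gas phase raises the barrier, counted from the separated molecules, by 1.1 kcal/mol. For a second solvent, at B3LYP-D3(BJ)/def2-SVP, in electronic energy, a conductor-like polarizable continuum model of toluene in place of the gas phase moves the barrier, counted from the separated molecules, by 0.9 kcal/mol: the two values count as about the same, and at B3LYP-D3(BJ)/def2-SVP, in electronic energy, the SMD (solvation model based on density) continuum model of toluene in place of the gas phase moves the barrier, counted from the separated molecules, by 0.8 kcal/mol: the two values count as about the same.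

Where does the step lead? The step has a reaction energy of -39.4 kcal/mol in electronic energy between the minima at the two ends of the path at ωB97M-V/def2-TZVP//B3LYP-D3(BJ)/def2-SVP in the gas phase. It likewise has a reaction energy of -30.2 kcal/mol in electronic energy between the minima at the two ends of the path at B3LYP-D3(BJ)/def2-SVP in the gas phase. The two sides also show a reaction energy of -44.5 kcal/mol in electronic energy between the separate, relaxed molecules of the two sides at ωB97M-V/def2-TZVP//B3LYP-D3(BJ)/def2-SVP in the gas phase. The blind forecast of -36.0 kcal/mol for the reaction energy in electronic energy between the separate, relaxed molecules of the two sides at ωB97M-V/def2-TZVP//B3LYP-D3(BJ)/def2-SVP in the gas phase turned out 8.5 kcal/mol too high.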